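`Clc1cccc([N:3]=[N+:1]=[N-:5])c1.C[C:9](C)=[CH2:7]`

Two bonds have to be made here: N3-C9 forms and N5-C7 forms. No bond is broken outright. The azide `[N-:5]=[N+:1]=[N:3]c1cccc(Cl)c1` carries a chain of three nitrogens, with N3 attached to the chlorophenyl ring, N1 in the middle and N5 at the free end. The alkene `[CH2:7]=[C:9](C)C` has C9, which bears both methyl groups, and the methylene end C7. In the product `C[C:9]1(C)[CH2:7][N:5]=[N:1][N:3]1c1cccc(Cl)c1` the aryl nitrogen N3 is joined to the carbon with the two methyl groups, and C9-C7 and N3-N1 each drop to a single bond. At the transition state the reacting atoms N3, N1, N5, C7 and C9 form a ring of five atoms.

How high is the climb to that ring? And from where is it counted, given that two molecules have to meet? One convention comes ahead of any energy: what follows is electronic energy at ωB97M-V/def2-TZVP on geometries from B3LYP-D3(BJ)/def2-SVP in the gas phase wherever nothing else is named, with each barrier counted from the separated molecules. For this saddle point the calculation gives a barrier in electronic energy above the separated molecules at ωB97M-V/def2-TZVP//B3LYP-D3(BJ)/def2-SVP in the gas phase that comes to 19.7 kcal/mol.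

That is one starting point of the count, and there is a second one. Seen from the complex, the same saddle point has a barrier in electronic energy above the complex of the two partners at ωB97M-V/def2-TZVP//B3LYP-D3(BJ)/def2-SVP in the gas phase that comes to 25.3 kcal/mol. How far apart do the two zeros lie at the level of the geometries? There, counted from the complex of the two partners the barrier in electronic energy at B3LYP-D3(BJ)/def2-SVP in the gas phase is 7.0 kcal/mol higher than counted from the separated molecules. One caution: in a basis of this size each partner borrows the other's basis functions once the two are close, which lowers the complex and the transition state by a few kcal/mol against the separated molecules (basis-set superposition).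

What do other levels make of the same geometries? Side by side, the barrier in electronic energy above the separated molecules in the gas phase, always with the saddle point and the minima on both sides as optimised at B3LYP-D3(BJ)/def2-SVP, comes to 13.0 kcal/mol at B3LYP-D3(BJ)/def2-SVP, 16.8 kcal/mol at B3LYP-D3(BJ)/def2-TZVP, 22.3 kcal/mol at M06-2X/def2-TZVP, 17.2 kcal/mol at ωB97X-D/def2-SVP and 19.7 kcal/mol at ωB97M-V/def2-TZVP. Against the geometry's own level, going from B3LYP-D3(BJ)/def2-SVP to B3LYP-D3(BJ)/def2-TZVP//B3LYP-D3(BJ)/def2-SVP, in electronic energy in the gas phase, raises the barrier, counted from the separated molecules, by 3.8 kcal/mol. With another functional, going from B3LYP-D3(BJ)/def2-SVP to M06-2X/def2-TZVP//B3LYP-D3(BJ)/def2-SVP, in electronic energy in the gas phase, raises the barrier, counted from the separated molecules, by 9.4 kcal/mol. In the small basis, going from B3LYP-D3(BJ)/def2-SVP to ωB97X-D/def2-SVP//B3LYP-D3(BJ)/def2-SVP, in electronic energy in the gas phase, raises the barrier, counted from the separated molecules, by 4.3 kcal/mol.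

Does a surrounding medium move the number? For the polar medium, going from the gas phase to the SMD (solvation model based on density) continuum model of acetonitrile at B3LYP-D3(BJ)/def2-SVP, in electronic energy, moves the barrier, counted from the separated molecules, by 0.6 kcal/mol, which counts as about the same. For the other medium, going from the gas phase to the SMD (solvation model based on density) continuum model of toluene at B3LYP-D3(BJ)/def2-SVP, in electronic energy, moves the barrier, counted from the separated molecules, by 0.6 kcal/mol, which counts as about the same.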